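Bonds to make and break in `CC(=O)[C@:6](C)([CH3:8])[Se@:4](C)=[O:1]>>CC(=O)[C:6](C)=[CH2:8].C[Se:4][OH:1]`: H8-O1 forms, H8-C8 and C6-Se4 break. The step drawn here, read from left to right, is a selenoxide syn elimination. The reactant `CC(=O)C(C)(C)[Se@](C)=O` is a ketone: C6 carries the acetyl group, a methyl group, the methyl carbon C8 and Se4. Se4 holds a further methyl group and O1, drawn double. H8 passes from C8 to O1, and Se4 leaves C6 with O1 and its methyl group attached. C8-C6 rises to a double bond; Se4-O1 drops to a single bond. In the product `[CH2:8]=[C:6](C)C(C)=O`, C8 is the methylene end of the new alkene and C6 its inner carbon, next to the acetyl group. In the product `C[Se:4][OH:1]`, O1 is a hydroxyl oxygen on Se4. At the saddle point the reacting atoms H8, O1, Se4, C6 and C8 form a ring of five atoms. One level serves throughout, B3LYP-D3(BJ)/def2-SVP, and the energies are electronic; the zero of every barrier is the reactant at its lowest located minimum; every structure stays as optimised in the gas phase; a solvent model changes the energy alone. From the gas phase to a conductor-like polarizable continuum model of acetonitrile this step's barrier goes from 15.8 kcal/mol to 17.0 kcal/mol: the change of medium shifts the barrier by +1.2 kcal/mol. Taking the 134 counted steps of the class together, the median of the shifts is +2.1 kcal/mol, and +0.8 kcal/mol to +3.0 kcal/mol is the span of eight in ten; this step is one of the counted; it lies within that span. If a further step of this class is in question, the class's rule gives that step's barrier in the conductor-like model of acetonitrile as the one in the gas phase plus 2.1 kcal/mol, in most cases within 1.3 kcal/mol, the farthest that the span runs from its median; the margin is on the shift alone, not on how true the continuum model is; at 1.3 kcal/mol the margin is over half of the median's 2.1 kcal/mol: the rule says which way the barrier shifts rather than how far. On the present step 15.8 kcal/mol plus 2.1 kcal/mol comes out at 17.9 kcal/mol, beside 17.0 kcal/mol computed in the conductor-like model of acetonitrile, and that leaves 0.9 kcal/mol, inside the margin; had nothing been added, 1.2 kcal/mol would lie between the two.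

How often such an estimate holds was counted on some computed cases of the class; for further cases it may hold less often.

On the same geometries the more reliable ωB97M-V/def2-TZVP gives this step a gas-phase barrier of 24.6 kcal/mol.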